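Which bonds does the step `FC(F)(F)[C:7]#[CH:1].Cl[B:4](Cl)[Cl:9]>>FC(F)(F)/[C:7](=[CH:1]/[B:4](Cl)Cl)[Cl:9]` make and break, what stands at its reacting atoms on each side, and where does the step stand in its class?

C1-B4 and C7-Cl9 have to be made, and B4-Cl9 has to be broken. The step drawn here, read from left to right, is a haloboration of an alkyne, boron and the halogen adding to one side over four centres. The left side holds two molecules. The first, `[CH:1]#[C:7]C(F)(F)F`, is a terminal alkyne of three carbons: C1 is the alkyne end and carries one hydrogen, and C7 carries the trifluoromethyl group. The second, `Cl[B:4](Cl)[Cl:9]`, is boron trichloride, in which B4 carries three chlorine atoms, Cl9 among them. The right side holds one molecule, `FC(F)(F)/[C:7]([Cl:9])=[CH:1]/[B:4](Cl)Cl`, an alkenyl dichloroborane. The C1-C7 triple bond of the alkyne is drawn there as a double bond. C1 now carries its hydrogen and B4, and B4 has two chlorine atoms left. C7 carries the trifluoromethyl group and Cl9. Each of these two carbons has two bonded neighbours on the left side and three on the right. As drawn, B4 and Cl9 stand cis to each other across the double bond, and B4 stands trans to the trifluoromethyl group.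

The energies are electronic, in the gas phase; the two levels differ in how the energy is computed, not in the structures: the geometries are those of B3LYP-D3(BJ)/def2-SVP; each reaction energy is taken between the separate, relaxed molecules of the two sides. From B3LYP-D3(BJ)/def2-SVP to ωB97M-V/def2-TZVP this step's reaction energy goes from -25.0 kcal/mol to -21.5 kcal/mol; that is a shift of +3.5 kcal/mol. In this class, with 62 steps counted, the shift has its median at +3.8 kcal/mol; +2.6 kcal/mol to +4.3 kcal/mol holds eight of ten; this step is among those counted and lies inside that span. Given a further step of the class, the class's rule gives that step's reaction energy at ωB97M-V/def2-TZVP as the one at B3LYP-D3(BJ)/def2-SVP plus 3.8 kcal/mol; 1.2 kcal/mol is the margin, as far as that span reaches from the median; that margin is on the change of level alone. On this step: -25.0 kcal/mol plus 3.8 kcal/mol gives -21.2 kcal/mol, where ωB97M-V/def2-TZVP gives -21.5 kcal/mol; the two values lie 0.3 kcal/mol apart, inside the margin.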